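`C[C:3](C)=[N+:4]=[N-:1].C/[CH:6]=[CH:9]/[N+](=O)[O-]`

Five atoms take part in the bond changes, and at the saddle point they form a ring of five atoms: C3, N4 and N1 from the diazo compound `C[C:3](C)=[N+:4]=[N-:1]`, and C6 and C9 from the nitroalkene `C/[CH:6]=[CH:9]/[N+](=O)[O-]`. C3 carries two methyl groups, C6 one methyl group, and C9 the nitro group. Two new bonds are needed. C3-C9 forms, and N1-C6 forms. Within the ring of changing atoms, C3-N4 drops to a single bond and C9-C6 drops to a single bond. What comes out is the cyclic azo compound `C[C@@H]1N=NC(C)(C)[C@H]1[N+](=O)[O-]`, in which the carbon bearing the nitro group is joined to the carbon with the two methyl groups.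

For a chemist who wants to quote a barrier for this step, the open questions are practical ones. How high is the saddle point above the two separate molecules? How far does that figure depend on the level chosen for the energy? The saddle point and the minima on both sides were optimised once, and every other level is an energy evaluation on those structures. As to conventions, the level is B3LYP-D3(BJ)/def2-SVP in the gas phase and the energies are given in electronic energy, unless something else is named; a barrier is counted from the separated molecules.

The shifts come first: set against B3LYP-D3(BJ)/def2-SVP, B3LYP-D3(BJ)/def2-TZVP//B3LYP-D3(BJ)/def2-SVP raises the barrier, counted from the separated molecules, by 3.5 kcal/mol, both in electronic energy in the gas phase. Next in line, set against B3LYP-D3(BJ)/def2-SVP, M06-2X/def2-TZVP//B3LYP-D3(BJ)/def2-SVP raises the barrier, counted from the separated molecules, by 4.5 kcal/mol, both in electronic energy in the gas phase. For the third of these levels, set against B3LYP-D3(BJ)/def2-SVP, ωB97M-V/def2-TZVP//B3LYP-D3(BJ)/def2-SVP raises the barrier, counted from the separated molecules, by 3.7 kcal/mol, both in electronic energy in the gas phase. For the fourth, set against B3LYP-D3(BJ)/def2-SVP, ωB97X-D/def2-TZVP//B3LYP-D3(BJ)/def2-SVP raises the barrier, counted from the separated molecules, by 6.6 kcal/mol, both in electronic energy in the gas phase. The dispersion correction has an entry of its own: at B3LYP-D3(BJ)/def2-SVP, in electronic energy, the D3(BJ) dispersion term lowers the barrier, counted from the separated molecules, by 9.4 kcal/mol.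

Now the barriers themselves: on the geometries optimised at B3LYP-D3(BJ)/def2-SVP, the saddle point's and those of the minima on both sides, the barrier in electronic energy above the separated molecules in the gas phase comes to 1.5 kcal/mol at B3LYP-D3(BJ)/def2-SVP, 11.0 kcal/mol at B3LYP/def2-SVP, 5.0 kcal/mol at B3LYP-D3(BJ)/def2-TZVP, 6.0 kcal/mol at M06-2X/def2-TZVP, 5.2 kcal/mol at ωB97M-V/def2-TZVP and 8.1 kcal/mol at ωB97X-D/def2-TZVP.

What of the energy set free once the ring is closed? To begin with, the step has a reaction energy of -35.9 kcal/mol in electronic energy between the separate, relaxed molecules of the two sides at B3LYP-D3(BJ)/def2-SVP in the gas phase. Beside it the calculation finds a reaction energy of -27.0 kcal/mol in electronic energy between the separate, relaxed molecules of the two sides at B3LYP/def2-SVP//B3LYP-D3(BJ)/def2-SVP in the gas phase. Next stands a reaction energy of -31.1 kcal/mol in electronic energy between the separate, relaxed molecules of the two sides at B3LYP-D3(BJ)/def2-TZVP//B3LYP-D3(BJ)/def2-SVP in the gas phase. Then comes a reaction energy of -38.8 kcal/mol in electronic energy between the separate, relaxed molecules of the two sides at M06-2X/def2-TZVP//B3LYP-D3(BJ)/def2-SVP in the gas phase. The two remaining levels give a reaction energy of -43.0 kcal/mol in electronic energy between the separate, relaxed molecules of the two sides at ωB97M-V/def2-TZVP//B3LYP-D3(BJ)/def2-SVP in the gas phase and a reaction energy of -39.0 kcal/mol in electronic energy between the separate, relaxed molecules of the two sides at ωB97X-D/def2-TZVP//B3LYP-D3(BJ)/def2-SVP in the gas phase.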